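In `N#C[C:8]([CH:4]=[CH2:5])=[CH2:9].N#C[CH:2]=[CH2:3]>>N#C[C:8]1=[CH:4][CH2:5][C@@H:2](C#N)[CH2:3][CH2:9]1`, a cyano group sits on C8, which is bonded to C4 and to the methylene carbon C9, and a second cyano group sits on C2, which is itself a reacting carbon and carries the methylene carbon C3. The step drawn here, read from left to right, is a Diels-Alder reaction. C5-C2 forms and C9-C3 forms, closing a six-membered ring. C4-C8 rises to a double bond, while C5-C4, C8-C9 and C2-C3 each drop to a single bond.

From these structures the forecaster reasoned that neither partner was a good donor because each carries a cyano group. The orbital gap should then be wider than in a typical activated pair, and that should raise the barrier. The forecaster argued that the small size of the four-carbon partner should offset part of this rise. For the overall change, the forecaster reasoned that two pi bonds become two sigma bonds in the new ring. The forecaster mistook conjugation between the cyano group and the surviving double bond for a gain, though that group is already conjugated with the C8-C9 double bond at the start, and argued that this supposed gain and the conjugation lost from the four-carbon chain should roughly balance, so the step should run downhill in electronic energy.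

The height of the saddle point comes next, and what follows is electronic energy at ωB97M-V/def2-TZVP on geometries from B3LYP-D3(BJ)/def2-SVP in the gas phase, with each barrier counted from the separated molecules, wherever nothing else is named. The calculation finds a barrier of 18.7 kcal/mol at ωB97M-V/def2-TZVP//B3LYP-D3(BJ)/def2-SVP in the gas phase, in electronic energy, above the separated molecules. As for this climb, the blind forecast of 22.0 kcal/mol for the barrier in electronic energy above the separated molecules at ωB97M-V/def2-TZVP//B3LYP-D3(BJ)/def2-SVP in the gas phase turned out 3.3 kcal/mol too high.

The same saddle point takes other values in other kinds of energy. Zero-point energy is the vibrational energy that a molecule keeps even in its lowest vibrational state. With this term the step has a barrier of 20.5 kcal/mol at ωB97M-V/def2-TZVP//B3LYP-D3(BJ)/def2-SVP in the gas phase, in electronic energy with zero-point energy, above the separated molecules. Enthalpy brings a barrier of 19.7 kcal/mol at ωB97M-V/def2-TZVP//B3LYP-D3(BJ)/def2-SVP in the gas phase, in enthalpy, above the separated molecules. In free energy the climb comes out as a barrier of 33.0 kcal/mol at ωB97M-V/def2-TZVP//B3LYP-D3(BJ)/def2-SVP in the gas phase, in free energy (harmonic, 1 atm), above the separated molecules. The treatment of low modes yields a barrier of 33.5 kcal/mol at ωB97M-V/def2-TZVP//B3LYP-D3(BJ)/def2-SVP in the gas phase, in free energy (low modes after Grimme, 1 atm), above the separated molecules. Changing the standard state then yields a barrier of 31.1 kcal/mol at ωB97M-V/def2-TZVP//B3LYP-D3(BJ)/def2-SVP in the gas phase, in free energy (harmonic, 1 M), above the separated molecules. With both changes in place, the climb stands at a barrier of 31.6 kcal/mol at ωB97M-V/def2-TZVP//B3LYP-D3(BJ)/def2-SVP in the gas phase, in free energy (low modes after Grimme, 1 M), above the separated molecules.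

A second starting point gives a barrier of 21.3 kcal/mol at ωB97M-V/def2-TZVP//B3LYP-D3(BJ)/def2-SVP in the gas phase, in electronic energy, above the complex of the two partners. The same start in free energy brings a barrier of 24.5 kcal/mol at ωB97M-V/def2-TZVP//B3LYP-D3(BJ)/def2-SVP in the gas phase, in free energy (low modes after Grimme, 1 atm), above the complex of the two partners. Counted from the complex of the two partners the barrier in electronic energy at B3LYP-D3(BJ)/def2-SVP in the gas phase is 3.2 kcal/mol higher than counted from the separated molecules. The depth of the complex is no sharp number here: in a double-zeta basis close partners borrow each other's basis functions, and that lowers both the complex and the transition state by a few kcal/mol against the separated molecules.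

The step leads on to the ring. The path closes with a -41.0 kcal/mol reaction energy at ωB97M-V/def2-TZVP//B3LYP-D3(BJ)/def2-SVP in the gas phase, in electronic energy, between the minima at the two ends of the path. The same two minima show a -39.6 kcal/mol reaction energy at B3LYP-D3(BJ)/def2-SVP in the gas phase, in electronic energy, between the minima at the two ends of the path. A second count has a -48.8 kcal/mol reaction energy at ωB97M-V/def2-TZVP//B3LYP-D3(BJ)/def2-SVP in the gas phase, in electronic energy, between the separate, relaxed molecules of the two sides. The blind forecast of -40.0 kcal/mol for the reaction energy in electronic energy between the separate, relaxed molecules of the two sides at ωB97M-V/def2-TZVP//B3LYP-D3(BJ)/def2-SVP in the gas phase turned out 8.8 kcal/mol too high.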